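Take the two molecules in front of you and start with what sits where. `[CH:3]#[N+:5][O-:2]` is a chain of three heavy atoms: C3 carries one hydrogen and a triple bond to N5, N5 has the formal positive charge, and O2, at the other end, has the formal negative one. `CCO[C:7]1=[CH:8]C(=O)CCC1` is a six-membered ring with a ketone group and a double bond between C7 and C8. C7 bears the ethoxy group and a ring methylene. C8 bears one hydrogen and stands next to the carbon of the ketone group. So the two ends of the double bond carry different neighbours.

What can the chain do with that double bond? Its two ends, C3 and O2, can each take one of the two carbons, and there are two ways to pair them. On path 2, C3-C8 forms and O2-C7 forms: the oxygen ends up on the carbon with the ethoxy group, and the result is `CCO[C@@:7]12CCCC(=O)[C@@H:8]1[CH:3]=[N:5][O:2]2`. On path 1, C3-C7 forms and O2-C8 forms: the oxygen ends up on the carbon next to the ketone group, and the result is `CCO[C@@:7]12[CH:3]=[N:5][O:2][C@@H:8]1C(=O)CCC2`. The two paths share the rest: the bond between C7 and C8 drops to a single bond, the bond between C3 and N5 drops to a double bond, and at the transition state the reacting atoms form a ring of five atoms.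

Three questions are open. How far has each new bond come at its transition state? How high is each barrier? And what, besides the barrier, sets the two transition states apart?

Begin with the bonds. By bond order is meant the Wiberg bond order in the IAO basis, by charge the IAO charge, at B3LYP-D3(BJ)/def2-SVP. What do you find for the pairing with oxygen on C7? C3-C8 has covered 31% of the way to its product bond order at the transition state of path 2, and O2-C7 has covered 17% of the way to its product bond order. Turn to the crossed pairing: C3-C7 has covered 42% of the way to its product bond order at the transition state of path 1, and O2-C8 has covered 26% of the way to its product bond order. How do those two bonds stand relative to each other? C3-C7 is further along than O2-C8 at the transition state of path 1. And on the way from the starting molecules to the product? The transition state is early in both paths.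

Now to the heights. Unless something else is named, an energy here is an electronic energy at ωB97M-V/def2-TZVP on geometries from B3LYP-D3(BJ)/def2-SVP in the gas phase, and a barrier is counted from the separated molecules. How high are the two barriers? From path 2 to path 1 the barrier in electronic energy above the separated molecules at ωB97M-V/def2-TZVP//B3LYP-D3(BJ)/def2-SVP in the gas phase goes up by 11.6 kcal/mol, from 14.1 kcal/mol to 25.7 kcal/mol. Path 2 is favoured over path 1, of the paths computed. A second pair of barriers comes with the same structures: the barrier in electronic energy above the separated molecules at B3LYP-D3(BJ)/def2-SVP in the gas phase on path 1, 20.9 kcal/mol, is higher than that on path 2, 9.7 kcal/mol. What about the products themselves? The reaction energy in electronic energy between the separate, relaxed molecules of the two sides at ωB97M-V/def2-TZVP//B3LYP-D3(BJ)/def2-SVP in the gas phase on path 2, -44.4 kcal/mol, is lower than that on path 1, -32.7 kcal/mol.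

That leaves the third question, and the reacting atoms are the place to look. Read them in the same order on each path, from C3 to C8 to C7. The calculation gives a charge of -0.11 e on C3 at the transition state of path 2, a charge of -0.26 e on C8 and a charge of 0.27 e on C7. Beside these stand a charge of -0.15 e on C3 at the transition state of path 1, a charge of -0.21 e on C8 and a charge of 0.21 e on C7. And the two ends of the chain, side by side? The charge on C3 at the transition state of path 1, -0.15 e, is more negative than that at the transition state of path 2, -0.11 e, and the charge on O2 at the transition state of path 2, -0.39 e, is more negative than that at the transition state of path 1, -0.28 e. How does the charge on O2 at the transition state go with the barrier in this pair? In this pair the lower barrier in electronic energy above the separated molecules at ωB97M-V/def2-TZVP//B3LYP-D3(BJ)/def2-SVP in the gas phase goes with the more negative charge on O2 at the transition state.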